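What has to happen in `CC(=O)[N-:3][N+:2](C)=[CH2:8].Br[C:7]#[CH:6]>>CC(=O)[N:3]1[N:2](C)[CH2:8][C:7](Br)=[CH:6]1`, and how much does the barrier of this step depend on the kind of calculation behind it?

Two bonds have to be made, C8-C7 and N3-C6, and none has to be broken outright: C8-N2 drops to a single bond, and C7-C6, triple in the alkyne, ends as a double bond.

As drawn, from left to right, this step is a 1,3-dipolar cycloaddition of an azomethine imine to an alkyne.

Take the azomethine imine to begin with. Its reacting chain runs through three atoms, N3, N2 and C8, and the molecule as a whole carries no net charge. N3 holds the formal negative charge and bears an acetyl group. N2 holds the formal positive charge, bears a methyl group and is double-bonded to C8, a methylene end with two hydrogens and no other substituent.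

The alkyne is bromoacetylene, and its two carbons differ: C7 bears the bromine and C6 bears a hydrogen.

The step as drawn joins the two molecules one way round. The methylene end C8 bonds to the bromine-bearing C7, and the acetyl-bearing N3 bonds to the hydrogen-bearing C6.

New in the product is a five-membered ring made of N3, N2, C8, C7 and C6, and the formal charges are gone. N3 now bears the acetyl group, N2 and C6. C8 is a ring methylene between N2 and C7. C7 still carries its bromine and C6 its hydrogen.

Geometries from B3LYP-D3(BJ)/def2-SVP; on them electronic energies in the gas phase, barriers from the separated molecules.

Between B3LYP/def2-SVP and B3LYP-D3(BJ)/def2-SVP this step's barrier moves by -7.2 kcal/mol: from 14.4 kcal/mol to 7.2 kcal/mol.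

Among the 53 steps of its class computed alike the median move is -7.6 kcal/mol; between -9.3 kcal/mol and -6.8 kcal/mol lie eight of ten: this step lies inside that span.

Add the class's median to a barrier at B3LYP/def2-SVP: in eight of ten or more of these steps the sum lay within 1.7 kcal/mol of the barrier at B3LYP-D3(BJ)/def2-SVP; on a next step of the class allow for as much.

For this step too the sum came within the allowance: 6.8 kcal/mol, 0.4 kcal/mol from its barrier at B3LYP-D3(BJ)/def2-SVP.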